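As drawn, `CO[C:2]1=[CH:9]C[CH:4]=[CH:6]1.O=C[C:1](Cl)=[CH2:5]>>CO[C:2]1=[CH:6][C@@H:4]2C[C@H:9]1[C@:1](Cl)(C=O)[CH2:5]2` carries a methoxy group on C2 of the ring partner, and a chlorine atom and a formyl group on C1 of the open-chain partner. The step drawn here, read from left to right, is a Diels-Alder reaction. The diene, `CO[C:2]1=[CH:9]C[CH:4]=[CH:6]1`, is a five-membered carbon ring with double bonds at C9-C2 and C6-C4. A single bond joins C2 and C6, and the ring's methylene group links C9 and C4, the two ends of the diene. The methoxy oxygen is attached to C2, an inner carbon of the diene and the neighbour of the end C9. C6, the other inner carbon, and the ends C9 and C4 each carry one hydrogen. The dienophile, `[CH2:5]=[C:1](Cl)C=O`, has its double bond between C1 and C5. C5 is a methylene end with no other group, and C1 bears the chlorine and the formyl carbon. Two bonds form: C9-C1 joins the diene end beside the methoxy-bearing carbon to the substituted alkene carbon, and C4-C5 joins the other diene end to the methylene end. C9-C2 drops to a single bond, C6-C4 drops to a single bond, C1-C5 drops to a single bond, and C2-C6 rises to a double bond. At the saddle point the reacting atoms form a ring of six atoms, and the transition state is endo, with the formyl group s-cis to the C1-C5 double bond. The product, `CO[C:2]1=[CH:6][C@@H:4]2C[C@H:9]1[C@:1](Cl)(C=O)[CH2:5]2`, is a bridged bicycle: the ring's methylene group now bridges C9 and C4, C1 is a quaternary carbon bearing chlorine and the formyl group, and the methoxy group stands on the new double bond C2-C6.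
Electronic energies in the gas phase, barriers from the separated molecules; both levels on geometries from B3LYP-D3(BJ)/def2-SVP. From B3LYP/def2-SVP to B3LYP-D3(BJ)/def2-SVP this step's barrier goes from 13.8 kcal/mol to 2.9 kcal/mol: by -10.9 kcal/mol. Over 3,831 steps of the class, computed alike, that change has a median of -10.5 kcal/mol; its middle eight tenths run from -12.3 kcal/mol to -9.0 kcal/mol: this step lies inside that span. A next step of this class computed alike: its barrier at B3LYP/def2-SVP plus the class's median, give or take 1.8 kcal/mol, is what to expect at B3LYP-D3(BJ)/def2-SVP: it held in eight of ten or more of these steps. Tried on this step: 3.3 kcal/mol expected, 2.9 kcal/mol found at B3LYP-D3(BJ)/def2-SVP: off by 0.4 kcal/mol, inside the allowance. With the geometries unchanged, a better level, ωB97M-V/def2-TZVP, gives this step a barrier of 11.2 kcal/mol.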